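Let me read the drawings before anything else. One molecule is `[CH:5]#[N+:6][O-:7]`: a carbon C5 with one hydrogen, then N6 with a formal plus, then O7 with a formal minus. The other is `O=C[C:4](Cl)=[CH2:2]`. Its C4 bears a chlorine atom and an aldehyde group. Its C2 is a plain methylene end. The product is `O=C[C@:4]1(Cl)[CH:5]=[N:6][O:7][CH2:2]1`, a ring of five atoms. I commit to the bond changes. C5-C4 forms. O7-C2 forms. C4-C2 drops to a single bond, and C5-N6 drops from a triple to a double bond. C4 ends up with four non-hydrogen neighbours.

How high is the climb? The forecaster reasoned that the aldehyde next to the alkene should ease the addition compared with a plain alkene. It thought that the chlorine would add some further electron withdrawal. For the energy of reaction, the forecaster argued that trading two pi bonds for two sigma bonds should release a lot of energy. It expected the loss of conjugation in the product to temper that release.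

Now I need a convention: barriers are counted from the separated molecules; unless something else is named they are given in electronic energy, in the gas phase, at ωB97M-V/def2-TZVP//B3LYP-D3(BJ)/def2-SVP. For this saddle point I find a 15.1 kcal/mol barrier in electronic energy above the separated molecules at ωB97M-V/def2-TZVP//B3LYP-D3(BJ)/def2-SVP in the gas phase. On the barrier, the blind forecast of 12.5 kcal/mol for the barrier in electronic energy above the separated molecules at ωB97M-V/def2-TZVP//B3LYP-D3(BJ)/def2-SVP in the gas phase came out 2.6 kcal/mol too low. The other side of the step comes with a reaction energy of -44.2 kcal/mol in electronic energy between the separate, relaxed molecules of the two sides at ωB97M-V/def2-TZVP//B3LYP-D3(BJ)/def2-SVP in the gas phase. The blind forecast of -47.0 kcal/mol for the reaction energy in electronic energy between the separate, relaxed molecules of the two sides at ωB97M-V/def2-TZVP//B3LYP-D3(BJ)/def2-SVP in the gas phase came out 2.8 kcal/mol too low.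

That is one barrier. I go through the kinds of energy in turn. Zero-point energy is the vibrational energy that a molecule keeps even in its lowest state. Adding it, going from electronic energy to electronic energy with zero-point energy at B3LYP-D3(BJ)/def2-SVP in the gas phase raises the barrier, counted from the separated molecules, by 1.3 kcal/mol. Next step: going from electronic energy to enthalpy at B3LYP-D3(BJ)/def2-SVP in the gas phase moves the barrier, counted from the separated molecules, by 0.3 kcal/mol, which counts as about the same. Then the free energy, where going from electronic energy to free energy (harmonic, 1 atm) at B3LYP-D3(BJ)/def2-SVP in the gas phase raises the barrier, counted from the separated molecules, by 12.4 kcal/mol. With the other treatment of the low modes the calculation has a 27.7 kcal/mol barrier in free energy (low modes after Grimme, 1 atm) above the separated molecules at ωB97M-V/def2-TZVP//B3LYP-D3(BJ)/def2-SVP in the gas phase. Changing the standard state leaves a 25.8 kcal/mol barrier in free energy (low modes after Grimme, 1 M) above the separated molecules at ωB97M-V/def2-TZVP//B3LYP-D3(BJ)/def2-SVP in the gas phase.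

Last question: from where do I count? There is a second starting point to try. Counting from it I get an 18.1 kcal/mol barrier in electronic energy above the complex of the two partners at ωB97M-V/def2-TZVP//B3LYP-D3(BJ)/def2-SVP in the gas phase. At the level of the geometry, counted from the complex of the two partners the barrier in electronic energy at B3LYP-D3(BJ)/def2-SVP in the gas phase is 4.5 kcal/mol higher than counted from the separated molecules. One caution: in a basis of this size each partner borrows the other's basis functions once the two are close, which lowers the complex and the transition state by a few kcal/mol against the separated molecules (basis-set superposition).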